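Look at the groups in `O=[S@@:8]1[CH2:9][C:3](c2cccnc2)=[CH:2][CH2:4][O:6]1`: a pyridine ring sits on C3, joined through one of its ring carbons, and S8 carries a doubly bonded oxygen beside its two ring bonds, one to C9 and one to O6. C9 and C4 are both methylene carbons, C9 between S8 and C3, and C4 between C2 and O6, while C2 bears one hydrogen. The six ring atoms are S8, C9, C3, C2, C4 and O6. Across the arrow stand two separate molecules, `O=[S:8]=[O:6]` and `c1cncc([C:3](=[CH2:9])[CH:2]=[CH2:4])c1`.

The step drawn here, read from left to right, is a retro-hetero-Diels-Alder loss of sulfur dioxide from a sultine to a diene.

Two bonds break: C9-S8 and C4-O6. No pair of atoms that was apart in the sultine is bonded in the products. S8 leaves with O6 and its doubly bonded oxygen, and these three atoms make up sulfur dioxide. O6-S8 rises to a double bond. S8 is drawn as a stereocentre in the sultine; sulfur dioxide has none. On the carbon side, C9-C3 rises to a double bond, C2-C4 rises to a double bond, and C3-C2 drops to a single bond. The diene has methylene ends at C9 and C4, with the pyridine ring on the inner carbon C3.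

The energies are electronic, in the gas phase; the geometries come from B3LYP-D3(BJ)/def2-SVP and stay the same at both levels; a reaction energy is the difference between the separate, relaxed molecules of the two sides. At M06-2X/def2-TZVP this step's reaction energy is 12.5 kcal/mol; at ωB97M-V/def2-TZVP it is 10.0 kcal/mol; that is a shift of -2.5 kcal/mol. Over 326 counted steps of this class, shifts run from -2.5 kcal/mol to -1.1 kcal/mol in eight cases of ten, with a median of -2.0 kcal/mol; among those counted, this step lies at the lower end of that span. As to a further step of the class, take 2.0 kcal/mol off the value at M06-2X/def2-TZVP, and the result estimates its reaction energy at ωB97M-V/def2-TZVP, allowing 0.9 kcal/mol (how far the span above reaches from its median); what the margin covers is the shift's spread among the counted steps, not the error of either level. Worked on this step, 12.5 kcal/mol less 2.0 kcal/mol makes 10.5 kcal/mol; the calculation at ωB97M-V/def2-TZVP has 10.0 kcal/mol; the difference, 0.5 kcal/mol, is inside the margin.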